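Student: People quote one barrier for this step, yet I keep finding several numbers; which one is the barrier?

Tutor: Start from the drawing: `C/[N:9]=[N+:3](\C)[N-:1]c1ccccc1Cl.Br[C:6]#[CH:8]>>C[N:9]1[N:3](C)[N:1](c2ccccc2Cl)[CH:8]=[C:6]1Br`. On the left, N9 carries a methyl group, the central N3 carries a second methyl group and the formal plus charge, and N1 carries the formal minus charge and a chlorophenyl ring, with the chlorine on the ring carbon next to the point of attachment. In the partner, C6 carries the bromine and C8 carries a hydrogen. Two bonds form, N9-C6 and N1-C8, and a ring of five atoms closes. N9-N3 is double on the left and single on the right, while C6-C8 is triple on the left and double on the right.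

As drawn, from left to right, this step is a 1,3-dipolar cycloaddition of an azimine to an alkyne.

How high is the saddle point between these structures? What becomes of that height when the kind of energy changes, and what when the level changes?

Let us fix a convention: barriers are counted from the separated molecules; unless something else is named they are given in electronic energy, in the gas phase, at ωB97M-V/def2-TZVP//B3LYP-D3(BJ)/def2-SVP. The calculation puts the step at a barrier in electronic energy above the separated molecules at ωB97M-V/def2-TZVP//B3LYP-D3(BJ)/def2-SVP in the gas phase that comes to 13.3 kcal/mol.

Now go through the kinds of energy. Counting zero-point energy, you quote a barrier in electronic energy with zero-point energy above the separated molecules at ωB97M-V/def2-TZVP//B3LYP-D3(BJ)/def2-SVP in the gas phase that comes to 13.9 kcal/mol.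

The enthalpy of activation is the difference in enthalpy between the transition state and the separated molecules.

As an enthalpy, the step shows a barrier in enthalpy above the separated molecules at ωB97M-V/def2-TZVP//B3LYP-D3(BJ)/def2-SVP in the gas phase that comes to 13.3 kcal/mol. Moving on to free energy, you quote a barrier in free energy (harmonic, 1 atm) above the separated molecules at ωB97M-V/def2-TZVP//B3LYP-D3(BJ)/def2-SVP in the gas phase that comes to 25.8 kcal/mol. Seen as a shift, going from electronic energy to free energy (harmonic, 1 atm) at B3LYP-D3(BJ)/def2-SVP in the gas phase raises the barrier, counted from the separated molecules, by 12.5 kcal/mol. Change the treatment of the low modes and you quote a barrier in free energy (low modes after Grimme, 1 atm) above the separated molecules at ωB97M-V/def2-TZVP//B3LYP-D3(BJ)/def2-SVP in the gas phase that comes to 26.2 kcal/mol. Change the standard state in the harmonic treatment and you quote a barrier in free energy (harmonic, 1 M) above the separated molecules at ωB97M-V/def2-TZVP//B3LYP-D3(BJ)/def2-SVP in the gas phase that comes to 23.9 kcal/mol. Make both changes and you arrive at a barrier in free energy (low modes after Grimme, 1 M) above the separated molecules at ωB97M-V/def2-TZVP//B3LYP-D3(BJ)/def2-SVP in the gas phase that comes to 24.3 kcal/mol.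

Next, keep the geometries and change the level. On the geometries optimised at B3LYP-D3(BJ)/def2-SVP, the saddle point's and those of the minima on both sides, the barrier in electronic energy above the separated molecules in the gas phase comes to 9.1 kcal/mol at B3LYP-D3(BJ)/def2-SVP, 10.8 kcal/mol at M06-2X/6-31G(d), 12.1 kcal/mol at PBE0-D3(BJ)/def2-TZVP and 13.3 kcal/mol at ωB97M-V/def2-TZVP. Taking the geometry's own level as the reference, in electronic energy in the gas phase, the change from B3LYP-D3(BJ)/def2-SVP to M06-2X/6-31G(d)//B3LYP-D3(BJ)/def2-SVP raises the barrier, counted from the separated molecules, by 1.7 kcal/mol. Likewise, in electronic energy in the gas phase, the change from B3LYP-D3(BJ)/def2-SVP to PBE0-D3(BJ)/def2-TZVP//B3LYP-D3(BJ)/def2-SVP raises the barrier, counted from the separated molecules, by 3.0 kcal/mol.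

Last, look at where the step leads. The path has a reaction energy of -45.7 kcal/mol in electronic energy between the minima at the two ends of the path at B3LYP-D3(BJ)/def2-SVP in the gas phase. The ring closure ends with a reaction energy of -49.7 kcal/mol in electronic energy between the minima at the two ends of the path at ωB97M-V/def2-TZVP//B3LYP-D3(BJ)/def2-SVP in the gas phase.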